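Notes to self on one step: `C[C@:3](N)([OH:4])[CH:1]=O>>C[C:3](N)=[O:4].O=[CH2:1]`.

The forecaster thought of a single molecule coming apart in one concerted motion. Here is what the drawing gives anyone. C3 carries a methyl group, an amino group, the hydroxyl oxygen O4 and the aldehyde carbon C1, and H4 sits on O4. On the product side, O4 is a carbonyl oxygen on C3, and C1 has left as formaldehyde with H4 attached. So C1-H4 forms, O4-H4 breaks, C3-C1 breaks, and C3-O4 rises to a double bond. The reacting atoms C3, O4, H4 and C1 make a ring of four atoms at the transition state.

The forecaster reasoned that a hydrogen shift across four centres should be hard because the hydrogen had to bridge two atoms bonded through a third. Two features were expected to ease the step. The nitrogen lone pair on C3 should support the positive character developing there as the carbon-carbon bond stretches. The aldehyde oxygen on C1 should make C1 electron poor and a willing acceptor of a hydride-like hydrogen. The forecaster expected the electrons of the breaking carbon-carbon bond to flow toward C1. The forecaster expected energy to be released overall, since two carbonyls would replace one aldehyde and one carbinol. The forecaster concluded that these features would pull the barrier down from the worst case. The forecaster pictured H4 roughly midway between O4 and C1 at the transition state. It guessed a length for each of those two bonds. The forecaster judged the transition state central, for a step expected to release energy through a hard four-atom ring.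

Now the saddle point itself, which has a single imaginary frequency of 1801i cm-1. What moves in that vibration? O4-H4 makes up 65% of the stretching of the three forming and breaking bonds in the imaginary mode. C1-H4 makes up 31% of the stretching of the three forming and breaking bonds in the imaginary mode, and C3-C1 makes up 4% of the stretching of the three forming and breaking bonds in the imaginary mode.

Next the geometry, one bond at a time. For the new bond to hydrogen, the calculation has C1-H4 at 1.12 Å at the product end of the path and C1-H4 at 1.31 Å at the transition state. The forecast of 1.40 Å for C1-H4 is 0.09 Å longer than the calculated value and counts as a hit. For the bond that H4 is leaving, the optimised structures have O4-H4 at 0.97 Å at the reactant end of the path and O4-H4 at 1.46 Å at the transition state. The forecast of 1.25 Å for O4-H4 is 0.21 Å shorter than the calculated value. The carbon-carbon bond comes with C3-C1 at 1.54 Å at the reactant end of the path and C3-C1 at 1.75 Å at the transition state.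

Lengths alone leave the bonding open, so on to the electronic side. Charges are IAO charges and bond orders are Wiberg bond orders in the IAO basis, at B3LYP-D3(BJ)/def2-SVP. The saddle point carries a bond order of 0.51 for C1-H4 at the transition state, a bond order of 0.27 for O4-H4 and a bond order of 0.58 for C3-C1. Beside them stands a bond order of 1.16 for C3-O4. Progress next: O4-H4 stands at 68% of its change in bond order, C1-H4 stands at 56% of its change in bond order, and C3-C1 stands at 36% of its change in bond order. The three forming and breaking bonds have made 54% of their change in bond order on average, with a synchronicity of 0.84 at the transition state. O4-H4 is further along than C3-C1 at the transition state, and at the transition state, C3-C1 is less advanced than C1-H4. Along the path C3-C1 lags behind O4-H4, and along the path the bonds change in one stage. On where the saddle point stands between the two ends, the blind forecast that the transition state would be central holds: the transition state is central.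

Then the charges, atom by atom. On the migrating atom the calculation has H4 with a charge of 0.34 e at the reactant end of the path and H4 with a charge of 0.17 e at the transition state. The atom it leaves has O4 with a charge of -0.55 e at the reactant end of the path and O4 with a charge of -0.38 e at the transition state. The atom it heads for has C1 with a charge of 0.25 e at the reactant end of the path and C1 with a charge of 0.10 e at the transition state. The ring's remaining carbon has C3 with a charge of 0.29 e at the reactant end of the path and C3 with a charge of 0.30 e at the transition state.

Energies come at the end of these notes. Energies are given in electronic energy at M06-2X/def2-TZVP//B3LYP-D3(BJ)/def2-SVP in the gas phase, unless something else is named, and a barrier is counted from the minimum at the reactant end of the path. For the overall step the calculation has a reaction energy in electronic energy between the minima at the two ends of the path at M06-2X/def2-TZVP//B3LYP-D3(BJ)/def2-SVP in the gas phase that comes to -0.5 kcal/mol. As for the climb, the barrier in electronic energy above the minimum at the reactant end of the path in the gas phase, always with the saddle point and the minima on both sides as optimised at B3LYP-D3(BJ)/def2-SVP, comes to 89.9 kcal/mol at B3LYP-D3(BJ)/def2-SVP, 96.1 kcal/mol at ωB97M-V/def2-TZVP and 97.8 kcal/mol at M06-2X/def2-TZVP. The blind forecast of 48.0 kcal/mol for the barrier in electronic energy above the minimum at the reactant end of the path at M06-2X/def2-TZVP//B3LYP-D3(BJ)/def2-SVP in the gas phase lies 49.8 kcal/mol under the calculated value.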